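The bonds to make in `c1ccc([N+:1](=[CH2:7])[O-:9])cc1.N#C[C:3](C#N)=[CH2:8]>>N#C[C:3]1(C#N)[O:9][N:1](c2ccccc2)[CH2:7][CH2:8]1` are C7-C8 and O9-C3. As drawn, from left to right, this step is a 1,3-dipolar cycloaddition of a nitrone to an alkene. Alongside those two new bonds, C7-N1 drops to a single bond and C8-C3 drops to a single bond. N1-O9 is drawn as a single bond on both sides of the arrow, and no bond is drawn as breaking outright.

Now for what is in the flasks' worth of atoms on the left. The nitrone has a nitrogen, N1, that carries a phenyl group, a double bond to the methylene carbon C7 and a single bond to the oxygen O9. As drawn, N1 bears a formal plus charge and O9 a formal minus charge, and the molecule is neutral overall. The reacting ends of this partner are C7 and O9, with N1 between them.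

The alkene is a plain two-carbon double bond with everything loaded on one end. C8 is a methylene end with two hydrogens. C3 bears two cyano groups and no hydrogen. The drawing pairs the ends in one specific way: carbon C7 goes to the methylene end C8, and oxygen O9 goes to C3, the carbon with the two cyano groups.

The product has a new ring of five atoms, all joined by single bonds. The nitrone supplies C7, N1 and O9, and the alkene supplies C8 and C3. The formal charges are gone, N1 keeps its phenyl group, and C3 now bears O9 beside its two cyano groups.

The geometries come from B3LYP-D3(BJ)/def2-SVP; the barriers, electronic energies in the gas phase, count from the complex of the two partners. A complex of the two molecules lies 10.0 kcal/mol below them at B3LYP-D3(BJ)/def2-SVP, and the saddle point 5.9 kcal/mol below them: counted from the separated molecules the barrier would be negative, so the barriers here count from the complex. The depth of the complex is no sharp number here: in a double-zeta basis close partners borrow each other's basis functions, and that lowers both the complex and the transition state by a few kcal/mol against the separated molecules. This step's barrier reads 4.1 kcal/mol at B3LYP-D3(BJ)/def2-SVP and 8.4 kcal/mol at ωB97M-V/def2-TZVP, a move by +4.3 kcal/mol. For that change the class's median is +2.8 kcal/mol over 386 steps computed alike; eight of ten lie between +1.4 kcal/mol and +4.1 kcal/mol; this step lies over the upper end of that span. A next step of this class computed alike: its barrier at B3LYP-D3(BJ)/def2-SVP plus the class's median, give or take 1.4 kcal/mol, is what to expect at ωB97M-V/def2-TZVP: it held in eight of ten or more of these steps. For this step the sum is 6.9 kcal/mol and the barrier at ωB97M-V/def2-TZVP 8.4 kcal/mol: 1.5 kcal/mol apart, outside the allowance; without the median added the miss is 4.3 kcal/mol; this step is one of the 386 steps counted.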